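Let us begin with what the forecaster could see: the structures, the bonds that change, the level and the medium. What it could not see is any number from the calculation. So we put the step on the board as it saw it: `C[C:6](=[O:1])/[C:9](c1ccncc1)=[C:2](/C)[CH3:4]>>C/[C:6]([OH:1])=[C:9](\c1ccncc1)[C:2](C)=[CH2:4]`. As drawn, from left to right, this step is a [1,5] sigmatropic shift of hydrogen from a methyl group, cis to the carbonyl group, to the oxygen of an enone or enal, giving a dienol.

Read the drawing atom by atom. C6 carries O1 and a methyl group, C9 carries the pyridine ring, and C2 carries C4 and a further methyl group. C9 is double-bonded to C2 in the reactant. One bond forms and one breaks: H4-O1 forms, and H4-C4 breaks. In the drawn product C4-C2 and C9-C6 are double bonds, while C2-C9 and C6-O1 are single bonds.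

The forecaster judged the enone more stable than the dienol and expected the step to run uphill. The forecaster reasoned that the barrier would be paid for by stretching the carbon-hydrogen bond at C4 while the hydrogen would have to bridge two atoms held apart. It reasoned that an uphill step should put the transition state late on the path. It expected the endothermic direction to push the carbon side of the hydrogen long and the oxygen side short. The oxygen-hydrogen bond should remain longer there than in the dienol. Those lines would lead it to one figure for the barrier, one distance on each side of the hydrogen and a late saddle point.

Now to the calculation, and to the bond that has to break. The reactant supplies our starting point, H4-C4 measuring 1.10 Å at the reactant end of the path. Next to it on the board goes H4-C4 measuring 1.38 Å at the transition state. The forecast of 1.45 Å for H4-C4 turned out 0.07 Å too long, which counts as a hit.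

The oxygen side comes next, with H4-O1 measuring 0.97 Å at the product end of the path. Stepping back along the path, we write H4-O1 measuring 1.25 Å at the transition state. The forecast of 1.25 Å for H4-O1 turned out exactly right, which counts as a hit.

Now the energies. Energies are given in electronic energy at ωB97M-V/def2-TZVP//B3LYP-D3(BJ)/def2-SVP in the gas phase and a barrier is counted from the reactant at its lowest located minimum, unless something else is named. For the two ends of the step we write up an 8.4 kcal/mol reaction energy in electronic energy between the reactant and the product, each at its lowest located minimum at ωB97M-V/def2-TZVP//B3LYP-D3(BJ)/def2-SVP in the gas phase. The climb itself is a barrier that comes to 30.1 kcal/mol in electronic energy above the reactant at its lowest located minimum at ωB97M-V/def2-TZVP//B3LYP-D3(BJ)/def2-SVP in the gas phase. The blind forecast of 43.0 kcal/mol for the barrier in electronic energy above the reactant at its lowest located minimum at ωB97M-V/def2-TZVP//B3LYP-D3(BJ)/def2-SVP in the gas phase turned out 12.9 kcal/mol too high.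

What remains is the look of the saddle point. Bond orders are Wiberg bond orders in the IAO basis and charges are IAO charges, at B3LYP-D3(BJ)/def2-SVP. The migrating hydrogen has H4-O1 with a bond order of 0.41 at the transition state and H4-C4 with a bond order of 0.44. The carbon chain shows C4-C2 with a bond order of 1.37 and C2-C9 with a bond order of 1.34. Toward the oxygen we find C9-C6 with a bond order of 1.33 and C6-O1 with a bond order of 1.42.

For the charges we compare each atom with itself. The migrating hydrogen shows a charge of 0.16 e on H4 at the reactant end of the path and a charge of 0.27 e on H4 at the transition state. The carbon that gives it up carries a charge of -0.39 e on C4 at the reactant end of the path and a charge of -0.46 e on C4 at the transition state. The oxygen that receives it carries a charge of -0.42 e on O1 at the reactant end of the path and a charge of -0.43 e on O1 at the transition state.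

As for the course of the step, the path runs in one stage. We turn to the two bonds at the hydrogen once more. H4-O1 has made 50% of its change in bond order at the transition state, and H4-C4 has made 55% of its change in bond order. Set side by side, at the transition state, H4-C4 and H4-O1 are about equally far along. Across the pair, the two forming and breaking bonds have made 53% of their change in bond order on average at the transition state. The blind forecast that the transition state would be late does not hold: the saddle point is central.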